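The question is which bonds change in `CC[C@@:2]1(c2ccc([N+](=O)[O-])cc2)[CH2:3][C:5](=O)[O:6]1>>CC[C:2](c1ccc([N+](=O)[O-])cc1)=[CH2:3].O=[C:5]=[O:6]`, what comes out of the reaction, and how high the barrier of this step is.

C2 carries four different groups: an ethyl group, a phenyl ring with a nitro group para to the point of attachment, the ring oxygen O6 and the ring methylene C3. C3 has two hydrogens and links C2 to C5. C5 is the carbonyl carbon of the ester group, with a double bond to the exocyclic oxygen and a single bond to O6. O6 bridges C5 and C2, and that closes the ring. The reactant `CC[C@@]1(c2ccc([N+](=O)[O-])cc2)CC(=O)O1` is therefore a four-membered lactone, its ring made of three carbons and one oxygen.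

The right side of the arrow holds two molecules. The alkene `[CH2:3]=[C:2](CC)c1ccc([N+](=O)[O-])cc1` has C2 with the ethyl and nitrophenyl groups still attached, and C3 as a terminal methylene with its two hydrogens. The other product, `O=[C:5]=[O:6]`, is carbon dioxide, built from C5, O6 and the carbonyl oxygen. C2 is a stereocentre in the reactant and has three neighbours in the alkene, so no stereocentre remains there.

Comparing the two sides atom by atom gives the bond changes. Two ring bonds break, C3-C5 and C2-O6. These two share no atom, so the ring comes apart into two fragments, one holding C2 and C3, the other C5 and O6. Within each fragment the remaining ring bond rises to a double bond. No bond forms as drawn. The ethyl group and the nitrophenyl group stay attached to C2 on both sides of the arrow, and the nitro group stays as it is.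

Each number in a solvent rests on single points at the gas-phase geometries, in electronic energy at B3LYP-D3(BJ)/def2-SVP, and is set against the gas phase; the barrier is counted from the minimum at the reactant end of the path; up to 0.5 kcal/mol counts as about the same. For this step the calculation finds a barrier of 30.0 kcal/mol in the gas phase. Acetonitrile lowers the barrier by 4.6 kcal/mol in the conductor-like model and lowers it by 4.0 kcal/mol in SMD. Toluene lowers the barrier by 2.3 kcal/mol in the conductor-like model and lowers it by 1.9 kcal/mol in SMD. In the conductor-like model the barrier comes out 2.3 kcal/mol lower in acetonitrile than in toluene. By charge is meant the IAO charge. The labelled atoms are C2, C3, C5 and O6 of the lactone as drawn: C3-C5 breaks, C2-O6 breaks, C3-C2 rises to a double bond and O6-C5 rises to a double bond. Signs aside, the labelled atoms bear 0.27 e more charge at the transition state than at the reactant end of the path. In every 100 steps computed alike whose labelled atoms bear over 0.10 e more charge, signs aside, at the transition state, acetonitrile in the conductor-like model lowers the barrier in 62, raises it in 17 and leaves it about the same in 21: this step belongs to the 62 with the lower barrier; in SMD acetonitrile lowers this step's barrier. B3LYP-D3(BJ)/def2-SVP puts this step's gas-phase barrier too low: on the same geometries ωB97M-V/def2-TZVP gives 37.2 kcal/mol.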